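`C[C@H:1]1[CH:6]=[C:5](C2CCCC2)[CH2:8][S:4]1(=O)=O`

C1 carries a methyl group and a hydrogen and is the one stereocentre of the molecule, C5 carries a cyclopentyl group, C6 has a single hydrogen, and C8 is a plain methylene with two hydrogens. S4 is bonded to C1 and C8 and holds two oxo oxygens. The two carbons on sulfur differ as drawn: C1 has the methyl group and a hydrogen, C8 has two hydrogens.

The reactant, `C[C@H:1]1[CH:6]=[C:5](C2CCCC2)[CH2:8][S:4]1(=O)=O`, is a five-membered ring of one sulfur and four carbons. Walking round it gives S4, C1, C6, C5, C8 and back to S4; with labels it is `C[C@H:1]1[CH:6]=[C:5](C2CCCC2)[CH2:8][S:4]1(=O)=O`. Its one carbon-carbon double bond joins C6 and C5, so the methyl group is on the saturated carbon next to C6, and the cyclopentyl group is on the alkene carbon next to C8.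

The whole change is `C[C@H:1]1[CH:6]=[C:5](C2CCCC2)[CH2:8][S:4]1(=O)=O>>C/[CH:1]=[CH:6]/[C:5](C1CCCC1)=[CH2:8].O=[S:4]=O`. In this one step C1-S4 breaks and C8-S4 breaks, and S4 leaves with its two oxygens as sulfur dioxide, `O=S=O`. C1-C6 rises to a double bond, C5-C8 rises to a double bond, and C6-C5 drops to a single bond.

The carbon product is the open-chain diene `[CH2:8]=[C:5](/[CH:6]=[CH:1]/C)C1CCCC1`, with C1, C6, C5 and C8 in a row. Every group stays on the atom that held it in the ring. The methyl group is on C1, which still has its hydrogen and is now a stereocentre no longer. C6 keeps its hydrogen and is an inner carbon of the diene. The cyclopentyl group is on C5, the other inner carbon. C8 is the terminal methylene, with its two hydrogens. The double bond between C1 and C6 is drawn in the (E) form.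

36 reactions that we have computed ourselves make up a card of this reaction's class: each, as drawn, a cheletropic loss of sulfur dioxide from a 3-sulfolene to a diene, each with a path that joins its two ends; all of them are computed here along the path that forms the new stereogenic double bond in the (E) form, start from a 3-sulfolene with groups at position 2 or 5 and at position 3 or 4, and vary in the group on a double-bond carbon of 3-sulfolene, with a fixed methyl group on the saturated ring carbon on the far side of the double bond. The level is ωB97M-V/def2-TZVP//B3LYP-D3(BJ)/def2-SVP in the gas phase, the energies are electronic, and a barrier counts from the minimum at the reactant end of the path. From 31.3 kcal/mol to 33.3 kcal/mol run the middle eight tenths of the card's barriers; the median of all is 32.4 kcal/mol. Tried on its own members, each left out in turn, the median of the others misses the calculated barrier by 0.7 kcal/mol on the mean; 97% of these estimates lie within two kcal/mol. Made without this reaction, the estimate is 32.4 kcal/mol. Calculated, the barrier is 33.3 kcal/mol. Against the card's middle eight tenths this barrier lies at the span's upper edge. At 0.9 kcal/mol too low, the estimate's miss is about as large as the card's mean error of 0.7 kcal/mol. At the saddle point, C1-S4: between 2.42 Å and 2.48 Å in eight of ten of the card's reactions, 2.45 Å by the card's estimate, 2.49 Å in the calculation; C8-S4: between 2.10 Å and 2.20 Å in eight of ten of the card's reactions, 2.14 Å by the card's estimate, 2.13 Å in the calculation. The saddle point is central, judged by how far the bond changes have come.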